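Begin at the reactant end of the path, before any bond has started to change. Look at the reaction as drawn: `Fc1cccc([C:5]2=[CH:7][CH2:4][CH:10]=[CH:3][CH2:1]2)c1>>Fc1cccc(-[c:5]2[cH:7][cH:4][cH:10][cH:3][cH:1]2)c1.[H][H]`. The step drawn here, read from left to right, is a loss of dihydrogen from a cyclohexa-1,4-diene to an arene.

What stands to the left of the arrow? A single molecule, `Fc1cccc([C:5]2=[CH:7][CH2:4][CH:10]=[CH:3][CH2:1]2)c1`, built around a six-membered carbon ring. Walk around that ring with the labels: C1, C5, C7, C4, C10, C3, and back to C1. The double bonds as drawn are C7-C5 and C3-C10. Between them lie C1 and C4, two methylene carbons with two hydrogens each. These two carbons stand opposite each other in the ring, three bonds apart whichever way you walk.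

And to the right of the arrow? Two molecules: `Fc1cccc(-c2ccccc2)c1`, a biaryl in which the old diene ring is now an arene ring, and `[H][H]`, dihydrogen.

Which bonds have to change? Take the hydrogens by their labels. H4 stands on C4, and H1 stands on C1. The H4-C4 bond breaks, the C1-H1 bond breaks, and the H4-H1 bond forms. That makes two bonds that break and one that forms, and the two hydrogens leave the ring as one molecule. The second hydrogen on C4 and the second hydrogen on C1 stay where they are.

What happens in the ring itself? C4-C7, C4-C10, C5-C1 and C1-C3 are single bonds in the reactant, and they gain double-bond character. C7-C5 and C3-C10 start as the two double bonds of the drawing and give up double-bond character. All six bonds of the ring end as bonds of the arene.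

What does this step carry at its reacting atoms? Beyond their ring bonds, C1 and C4 bear hydrogens alone. The one group on the ring is the fluorophenyl group, and it stands on C5, which carries no hydrogen. Its fluorine is meta to the bond that joins the two rings. C5 is a direct neighbour of C1, and it is one atom removed from C4, by way of C7. The neighbours of C4 are C7 and C10, and each of these bears a single hydrogen. The other neighbour of C1 is C3, which also bears a single hydrogen. So the two carbons that give up H4 and H1 have different surroundings: C1 stands next to the carbon with the aryl group, and C4 stands between two ring carbons that bear hydrogen.

At B3LYP-D3(BJ)/def2-SVP in the gas phase: electronic energies, counted from the minimum at the reactant end of the path; a bond's progress is the share made of its change in Wiberg bond order between the path's two ends. The barrier comes to 46.2 kcal/mol, the reaction energy to -2.9 kcal/mol. At the saddle point H4-H1 measures 1.03 Å (bond order 0.42), H4-C4 measures 1.50 Å (bond order 0.46) and C1-H1 measures 1.50 Å (bond order 0.47). At the saddle point the three forming and breaking bonds have come 47% of their way on the mean; its class, 45 steps computed alike, has a median of 47%, with eight of ten from 46% to 48%: this step lies at that median. Cut in two at their median reaction energy, -3.4 kcal/mol, these steps part so: the more downhill half has its saddle points at a median of 46%, the other half at 48%: in this class the bonds have come less far at the saddle points of the more downhill steps; this step is of the less downhill half. The 87 classes computed alike, cut in three by their median reaction energies: in the most downhill third (-107.9 kcal/mol to -31.5 kcal/mol) the classes' saddle points lie at a median of 27%, in the middle third at 39%, in the third at the uphill end (-9.5 kcal/mol to +39.7 kcal/mol) at 51%; this step's class, at -3.4 kcal/mol, is of the last third; for related steps textbooks know this direction, the more downhill the earlier the saddle point, as the Hammond postulate.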